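`C[N-:7][N+:6]#[C:4]c1cccc(C#N)c1.FC(F)(F)[C:5]#[N:8]`

We change one group and leave everything else alone: the substituent on C4 is a 3-cyanophenyl group in one member and a cyclopropyl group in the other. Let us put the 3-cyanophenyl member on the board as drawn: `C[N-:7][N+:6]#[C:4]c1cccc(C#N)c1.FC(F)(F)[C:5]#[N:8]>>C[n:7]1[n:6][c:4](-c2cccc(C#N)c2)[n:8][c:5]1C(F)(F)F`. The cyclopropyl member starts from `C[N-:7][N+:6]#[C:4]C1CC1` and meets the same partner, `[N:8]#[C:5]C(F)(F)F`. Two new bonds form, C4-N8 and N7-C5. The product carries a ring of five atoms. The group we change sits directly on C4, an atom that gains a bond.

That leaves us with three questions. What does the change do to the barrier? What happens to each new bond at the transition state? And where does the step end?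

We begin with the energies: unless something else is named, barriers are counted from the complex of the two partners and given in electronic energy, in the gas phase, at ωB97M-V/def2-TZVP//B3LYP-D3(BJ)/def2-SVP. In the calculation, from the cyclopropyl member to the 3-cyanophenyl member the barrier in electronic energy above the complex of the two partners at ωB97M-V/def2-TZVP//B3LYP-D3(BJ)/def2-SVP in the gas phase goes up by 1.5 kcal/mol, from 4.2 kcal/mol to 5.7 kcal/mol.

Now we look at the saddle point of each member. The group stands on C4, and the next bond to ask about is C4-N8. How long is it in each member? C4-N8 at the transition state of the cyclopropyl member, 2.42 Å, is longer than that bond at the transition state of the 3-cyanophenyl member, 2.37 Å.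

The other new bond joins N7 to C5, the carbon that carries the trifluoromethyl group. How long is that one? N7-C5 at the transition state of the cyclopropyl member, 2.12 Å, is shorter than that bond at the transition state of the 3-cyanophenyl member, 2.16 Å.

Let us set the two bonds of each saddle point side by side: C4-N8 at the transition state of the cyclopropyl member, 2.42 Å, is longer than N7-C5, 2.12 Å, and N7-C5 at the transition state of the 3-cyanophenyl member, 2.16 Å, is shorter than C4-N8, 2.37 Å.

We turn to bond orders, and by bond order is meant the Wiberg bond order in the IAO basis, at B3LYP-D3(BJ)/def2-SVP. How far has each new bond come along its own change? The two members are about the same in the share of its change in bond order that C4-N8 has made and the share of its change in bond order that N7-C5 has made, all at the transition state. As for the place of the saddle point along the path, the transition state is early in both members.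

Where does the step end? The reaction energy in electronic energy between the minima at the two ends of the path at ωB97M-V/def2-TZVP//B3LYP-D3(BJ)/def2-SVP in the gas phase for the cyclopropyl member, -90.8 kcal/mol, is higher than that for the 3-cyanophenyl member, -92.6 kcal/mol.

We can also read the barriers at the level of the geometries, and the cyclopropyl member has a barrier for the cyclopropyl member of 2.9 kcal/mol in electronic energy above the complex of the two partners at B3LYP-D3(BJ)/def2-SVP in the gas phase. The 3-cyanophenyl member has a barrier for the 3-cyanophenyl member of 4.6 kcal/mol in electronic energy above the complex of the two partners at B3LYP-D3(BJ)/def2-SVP in the gas phase.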